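Read from the structures, the step `O=C1CC[N+:8](=[CH2:7])[N-:1]1.CC[C:4]#[CH:5]>>CC[C:4]1=[CH:5][CH2:7][N:8]2CCC(=O)[N:1]21` places a carbonyl group directly beside N1, the ring nitrogen with the formal negative charge, while N8 carries the formal positive charge and the exocyclic methylene end C7. N1 and N8 are bonded to each other in a five-membered ring that also holds the carbonyl carbon and two methylene groups. On the other partner, `[CH:5]#[C:4]CC`, C5 is the terminal alkyne carbon with its hydrogen, and C4 bears the ethyl group. As drawn, from left to right, this step is a 1,3-dipolar cycloaddition of an azomethine imine to an alkyne. Two bonds form, C7-C5 and N1-C4, and a new five-membered ring closes through C4, C5, C7, N8 and N1, fused to the original ring along the nitrogen-nitrogen bond. C7-N8 drops to a single bond. Between C4 and C5 the product has a double bond where the alkyne has a triple bond, and the ethyl group stays on C4.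

The saddle point and the minima on both sides were optimised at B3LYP-D3(BJ)/def2-SVP in the gas phase; each other level named below is a single point on those geometries. How high is the barrier where the geometries were found? What do the other levels give for this same saddle point, and for the reaction energy? How far does each of those barriers lie from the first one?

The setting, unless another is named: electronic energy, B3LYP-D3(BJ)/def2-SVP, the gas phase, with a barrier measured from the separated molecules. The starting point is a 4.1 kcal/mol barrier at B3LYP-D3(BJ)/def2-SVP in the gas phase, in electronic energy, above the separated molecules. With the basis set kept, the next single point gives an 11.4 kcal/mol barrier at B3LYP/def2-SVP//B3LYP-D3(BJ)/def2-SVP in the gas phase, in electronic energy, above the separated molecules. Two basis sets then come in turn, and the first of them yields a 5.7 kcal/mol barrier at M06-2X/6-31G(d)//B3LYP-D3(BJ)/def2-SVP in the gas phase, in electronic energy, above the separated molecules. The second yields a 7.9 kcal/mol barrier at M06-2X/6-311+G(d,p)//B3LYP-D3(BJ)/def2-SVP in the gas phase, in electronic energy, above the separated molecules. The remaining level contributes a 10.6 kcal/mol barrier at ωB97X-D/def2-TZVP//B3LYP-D3(BJ)/def2-SVP in the gas phase, in electronic energy, above the separated molecules.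

Now the reaction energies, taken in the same sequence. For the whole step, the calculation opens with a reaction energy of -62.7 kcal/mol at B3LYP-D3(BJ)/def2-SVP in the gas phase, in electronic energy, between the separate, relaxed molecules of the two sides. Beside it stands a reaction energy of -55.3 kcal/mol at B3LYP/def2-SVP//B3LYP-D3(BJ)/def2-SVP in the gas phase, in electronic energy, between the separate, relaxed molecules of the two sides. The next pair begins with a reaction energy of -64.6 kcal/mol at M06-2X/6-31G(d)//B3LYP-D3(BJ)/def2-SVP in the gas phase, in electronic energy, between the separate, relaxed molecules of the two sides. Its second member is a reaction energy of -58.7 kcal/mol at M06-2X/6-311+G(d,p)//B3LYP-D3(BJ)/def2-SVP in the gas phase, in electronic energy, between the separate, relaxed molecules of the two sides. The series closes with a reaction energy of -59.9 kcal/mol at ωB97X-D/def2-TZVP//B3LYP-D3(BJ)/def2-SVP in the gas phase, in electronic energy, between the separate, relaxed molecules of the two sides.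

That leaves the shifts of this one saddle point, in the same sequence of levels. For the level that keeps the basis set, in electronic energy in the gas phase, the change from B3LYP-D3(BJ)/def2-SVP to B3LYP/def2-SVP//B3LYP-D3(BJ)/def2-SVP raises the barrier, counted from the separated molecules, by 7.3 kcal/mol. Turning to the pair of basis sets, in electronic energy in the gas phase, the change from B3LYP-D3(BJ)/def2-SVP to M06-2X/6-31G(d)//B3LYP-D3(BJ)/def2-SVP raises the barrier, counted from the separated molecules, by 1.6 kcal/mol. For its partner, in electronic energy in the gas phase, the change from B3LYP-D3(BJ)/def2-SVP to M06-2X/6-311+G(d,p)//B3LYP-D3(BJ)/def2-SVP raises the barrier, counted from the separated molecules, by 3.8 kcal/mol. For the remaining level, in electronic energy in the gas phase, the change from B3LYP-D3(BJ)/def2-SVP to ωB97X-D/def2-TZVP//B3LYP-D3(BJ)/def2-SVP raises the barrier, counted from the separated molecules, by 6.5 kcal/mol.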